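Take the reaction as drawn: `COc1ccc(C(c2cn(c3c2[n:6]cnc3-c2occc2)C)=O)cc1.C=C[CH2:9][Br:5]>>c1coc(c1)-c1c2n(C)cc(C(=O)c3ccc(cc3)OC)c2[n+:6](cn1)[CH2:9]C=C.[Br-:5]`. What can be read off it, before any number? N6 is a ring nitrogen with two neighbours: a ring carbon bearing one hydrogen, and a fusion carbon shared with the adjacent ring. The next atom from that fusion carbon in the adjacent ring carries the ketone group with its methoxyphenyl ring. C9 is a methylene carbon with Br5 on one side and the vinyl group on the other. Between the two sides of the equation, N6-C9 forms and C9-Br5 breaks; the product carries a formal positive charge on N6, and bromide stands alone as an anion. As drawn, the step is a substitution of halide by a pyridine-type nitrogen.

How high is the barrier of this step, and does that question have one answer? A number needs its terms named: counting starts at the separate molecules, in gas-phase electronic energy, unless said otherwise. OrbMol v2 (a neural network potential) gave the structures and energies. On those terms the step has a 25.2 kcal/mol barrier in electronic energy above the separated molecules. The path was traced from a single starting conformer.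

Is a bare electronic energy the right quantity to quote? What kind of energy comes next? In the treatment after Grimme, each vibration's entropy lies between that of a harmonic oscillator and that of a free rotor, the softer vibrations lying nearer the rotor, while zero-point energy and enthalpy stay harmonic. The same saddle point then shows a 39.3 kcal/mol barrier in free energy (low modes after Grimme, at 298 K and 1 atm) above the separate molecules. Put as a shift, free energy instead of electronic energy raises the barrier from the separate molecules by 14.1 kcal/mol.

From where is the barrier counted? Two molecules offer two answers: apart, or in contact with each other. For the pair in contact, this step has a 33.9 kcal/mol barrier in electronic energy above the partners' complex. How far apart do the two answers lie? Counting from the complex of both partners instead of the separated molecules puts 8.7 kcal/mol on the electronic barrier. What remains is the pair in contact once more, now with a 34.4 kcal/mol barrier in free energy above the partners' complex. The potential mimics ωB97M-V/def2-TZVPD.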